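Student: In `C[S@+:5]([CH-:4]c1ccco1)[C:6](C)(C)[CH3:1]>>C[S:5][CH2:4]c1ccco1.C[C:6](C)=[CH2:1]`, which bonds change, and what margin do I keep on a further step of this class?

Tutor: H1-C4 forms, while H1-C1 and C6-S5 break. The step drawn here, read from left to right, is an alpha',beta elimination of a free sulfonium ylide over five centres, the ylide carbon taking the beta hydrogen, giving an alkene and a sulfide.

Take the left side, `C[S@+:5]([CH-:4]c1ccco1)[C:6](C)(C)[CH3:1]`, one atom at a time. The sulfur, S5, carries a formal positive charge and has three carbon partners: a methyl group, C4 and C6. The drawing gives S5 a defined configuration. C4 carries the formal negative charge and one hydrogen, and it is joined to a furan ring at the ring carbon next to the ring oxygen. C6 bears three methyl groups; C1 is the carbon of one of them, with H1 among its three hydrogens.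

The right side holds two molecules, both neutral as drawn. The sulfide `C[S:5][CH2:4]c1ccco1` has S5 between the methyl group and C4, with no configuration marked at sulfur. C4 is now a methylene carbon, bearing the former H1 and its original hydrogen and linking S5 to the furan ring. The alkene `[CH2:1]=[C:6](C)C` has C6 with its two remaining methyl groups and C1 as its methylene end, and C1-C6 rises to a double bond.

The comparison is of electronic energies in the gas phase; reaction energies are differences between the separate, relaxed molecules of the two sides; both levels are run on one set of geometries, from B3LYP-D3(BJ)/def2-SVP. This step's reaction energy reads -20.7 kcal/mol at B3LYP-D3(BJ)/def2-SVP and -21.4 kcal/mol at B3LYP-D3(BJ)/def2-TZVP: a shift of -0.7 kcal/mol. Over 62 counted steps of this class, shifts run from +0.6 kcal/mol to +2.6 kcal/mol in eight cases of ten, with a median of +1.6 kcal/mol; this step, one of those counted, lies under that span. On a further step of the class, add 1.6 kcal/mol to the value at B3LYP-D3(BJ)/def2-SVP, and the result estimates that step's reaction energy at B3LYP-D3(BJ)/def2-TZVP; 1.0 kcal/mol is the margin, as far as that span reaches from the median; the margin is on the shift between the two levels alone, not on how accurate either level is; a margin of more than half the median (1.0 kcal/mol on 1.6 kcal/mol) leaves the sign of the shift settled in eight cases of ten and its size open between +0.6 kcal/mol and +2.6 kcal/mol: what carries over is which way, not how far. Worked on this step, -20.7 kcal/mol plus 1.6 kcal/mol makes -19.1 kcal/mol, against -21.4 kcal/mol at B3LYP-D3(BJ)/def2-TZVP, 2.3 kcal/mol away, outside the margin; taken over unchanged, the value at B3LYP-D3(BJ)/def2-SVP would lie 0.7 kcal/mol from the one at B3LYP-D3(BJ)/def2-TZVP: closer than the rule's estimate.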